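Which bonds change in this step, what does each reacting atom bear at its end, and how far does the barrier depend on the calculation behind it? The structures in `COC/[CH:5]=[O+:3]/[BH3-:9]>>COC[CH2:5][O:3][BH2:9]` show what sits at the reacting atoms. Carbon C5 bears one hydrogen of its own and a methylene group, and that methylene group carries a methoxy group. Oxygen O3 is joined to C5 by a double bond and to B9 by a single bond, and it carries a formal positive charge. Boron B9 carries a formal negative charge and three hydrogens, H9 among them. The reactant `[BH3-:9]/[O+:3]=[CH:5]/COC` is the adduct of borane and methoxyacetaldehyde, neutral overall, with its two formal charges on neighbouring atoms. As drawn, from left to right, this step is a hydride shift from boron to carbon in the Lewis adduct of a borane and a carbonyl compound. The hydrogen in question is H9. The B9-H9 bond breaks and the H9-C5 bond forms. The C5-O3 bond drops to a single bond. The B9-O3 link is drawn as a single bond on both sides of the arrow. The methylene group, the ether oxygen and the methyl group keep the bonds they have as drawn. Both formal charges are gone in the product `[BH2:9][O:3][CH2:5]COC`. Its new carbon-hydrogen bond leaves C5 with two hydrogens, O3 stands between C5 and B9 on single bonds, and B9 keeps two hydrogens. Counted from the reactant at its lowest located minimum: electronic energies, gas phase, geometries from B3LYP-D3(BJ)/def2-SVP throughout. 15.6 kcal/mol at B3LYP/def2-SVP, 14.4 kcal/mol at B3LYP-D3(BJ)/def2-SVP: this step's barrier moves by -1.2 kcal/mol between the two. That move has a median of -1.0 kcal/mol in its class (120 steps computed alike) and runs from -1.9 kcal/mol to -0.5 kcal/mol in eight of ten: this step lies inside that span. Add the class's median to a barrier at B3LYP/def2-SVP: in eight of ten or more of these steps the sum lay within 0.9 kcal/mol of the barrier at B3LYP-D3(BJ)/def2-SVP; on a next step of the class allow for as much. On this step itself 15.6 kcal/mol with the median added gives 14.6 kcal/mol, 0.2 kcal/mol from the 14.4 kcal/mol at B3LYP-D3(BJ)/def2-SVP: within that allowance; without the median added the miss is 1.2 kcal/mol; this step is itself among the 120 steps counted.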